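`CC(C)(C)[N+:1](=[CH2:8])[O-:2].C[C:6]#[CH:7]>>CC(C)(C)[N:1]1[CH2:8][CH:7]=[C:6](C)[O:2]1`

`CC(C)(C)[N+:1](=[CH2:8])[O-:2].FC(F)(F)[C:6]#[CH:7]>>CC(C)(C)[N:1]1[CH2:8][CH:7]=[C:6](C(F)(F)F)[O:2]1`

Read from left to right, both reactions drawn here are of one class: each is a 1,3-dipolar cycloaddition of a nitrone to an alkyne.

The single change between the two structures is the group on C6: a methyl group in the methyl member, a trifluoromethyl group in the trifluoromethyl member. C6 is one of the two alkyne carbons, and it is a reacting atom that takes on a new bond, so the changed group stands directly on an atom of the forming ring. The nitrone is the same molecule in both members. Its N1 carries a tert-butyl group and a formal positive charge; N1 is double-bonded to the methylene carbon C8 and single-bonded to O2, which carries the formal negative charge. The alkyne is terminal in both members: C7 bears a hydrogen and is triple-bonded to C6. In both reactions two bonds form, C8-C7 and O2-C6, and no bond breaks. C8-N1 drops to a single bond, and C7-C6 drops to a double bond. Each product is a neutral five-membered ring, closed through N1, C8, C7, C6 and O2 in that sequence, with the tert-butyl group still on N1 and the ring double bond between C7 and C6.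

Gaps of 1.0 kcal/mol or less are left uncalled; every barrier below is computed at B3LYP-D3(BJ)/def2-SVP in the gas phase; for either member a barrier is the height above the separated molecules; each structure is optimised at B3LYP-D3(BJ)/def2-SVP, and the harmonic frequencies are computed on it at the same level; to get the zero-point-corrected energy, the harmonic vibrations' zero-point energy is added to the electronic energy. In electronic energy the barrier is 8.5 kcal/mol for the methyl member and 2.9 kcal/mol for the trifluoromethyl member, a gap of 5.6 kcal/mol with the trifluoromethyl member as the lower. The methyl member's barrier stands at 9.8 kcal/mol and the trifluoromethyl member's at 4.0 kcal/mol in the zero-point-corrected energy; the trifluoromethyl member's is the lower by 5.8 kcal/mol. The methyl member's barrier moves by +1.3 kcal/mol from electronic energy to the zero-point-corrected energy, the trifluoromethyl member's by +1.1 kcal/mol; the gap, the trifluoromethyl member's barrier less the methyl member's, goes from -5.6 kcal/mol to -5.8 kcal/mol: a move of 0.2 kcal/mol. Across 266 counted pairs of 274 reactions in this class, 1.2 kcal/mol is the median size of a barrier's move and 0.1 kcal/mol that of a gap's; eight of ten gaps move by 0.3 kcal/mol or less; of the 183 pairs whose gap is called in electronic energy, the order in the zero-point-corrected energy is the same in 178, the reverse in none and too close to call in 5; the count takes in this pair too. If a further pair of this class is in question, the gap in the zero-point-corrected energy is usually found within 0.3 kcal/mol of the gap in electronic energy; against a gap's 0.1 kcal/mol, a barrier's own median move is 1.2 kcal/mol: twice as much or more; none of these numbers says how accurate the harmonic treatment is. This pair's gap moves by 0.2 kcal/mol, within the allowance of 0.3 kcal/mol; and the order stands: the lower barrier is the trifluoromethyl member's in electronic energy and in the zero-point-corrected energy.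

How often such an estimate holds was counted on some computed cases of the class; for further cases it may hold less often.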